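What can be read off the structures before anything is computed? The difluoromethyl member is `FC(F)[C@]12C=C[C@H](O1)C(C(F)(F)F)=C2C(F)(F)F`, and its step is drawn as `FC(F)[C@@:6]12O[C@@H:7]([CH:8]=[CH:3]1)[C:5](C(F)(F)F)=[C:9]2C(F)(F)F>>FC(F)[c:6]1o[cH:7][c:5](C(F)(F)F)[c:9]1C(F)(F)F.[CH:3]#[CH:8]`. An oxygen atom bridges C6 and C7. C6 is a bridgehead carbon that carries the difluoromethyl group, while C7, the other bridgehead, carries a hydrogen. C5 and C9 each carry a trifluoromethyl group, and C3 and C8 each carry one hydrogen. The 2-furyl member, `FC(F)(F)[C:5]1=[C:9](C(F)(F)F)[C@:6]2(c3ccco3)[CH:3]=[CH:8][C@H:7]1O2`, differs in one place: the group on C6. C6-C3 and C7-C8 break in the same step. Acetylene leaves, and the ring that stays behind is a furan. The varied group therefore sits directly on an atom that loses a bond.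

What should that change do to the barrier? The forecaster pictured C6 at the transition state as partway to a planar ring carbon. It reasoned that the pi system of the 2-furyl group should line up with the emerging furan ring and spread out the partial charge or radical character at C6. The forecaster judged that the difluoromethyl group would have no pi system to offer and that its effect should be small. The forecaster concluded that the 2-furyl member would have the lower barrier; it reasoned that the gap would rest on this conjugation.

Unless something else is named, an energy here is an electronic energy at ωB97M-V/def2-TZVP on geometries from B3LYP-D3(BJ)/def2-SVP in the gas phase, and a barrier is counted from the reactant at its lowest located minimum. On the direction of the change, the blind forecast that the 2-furyl member would have the lower barrier holds: the barrier in electronic energy above the reactant at its lowest located minimum at ωB97M-V/def2-TZVP//B3LYP-D3(BJ)/def2-SVP in the gas phase for the 2-furyl member, 39.9 kcal/mol, is lower than that for the difluoromethyl member, 42.2 kcal/mol. The blind forecast of 2.5 kcal/mol for the gap by which the 2-furyl member would lie below the other, both barriers taken in electronic energy above the reactant at its lowest located minimum at ωB97M-V/def2-TZVP//B3LYP-D3(BJ)/def2-SVP in the gas phase, came out 0.2 kcal/mol too large, which counts as a hit. How far apart do the two members stand? The barrier in electronic energy above the reactant at its lowest located minimum at ωB97M-V/def2-TZVP//B3LYP-D3(BJ)/def2-SVP in the gas phase of the 2-furyl member lies 2.3 kcal/mol below that of the difluoromethyl member.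

What has to be known next is what each transition state looks like, bond by bond. The charges are IAO charges and the bond orders are of Wiberg's kind, in the IAO basis, at B3LYP-D3(BJ)/def2-SVP. The group stands on C6. The bond to question next is therefore C6-C3: how far has it gone? In the calculation, the share of its change in bond order that C6-C3 has made at the transition state of the 2-furyl member, 65%, is larger than that at the transition state of the difluoromethyl member, 59%. And what of the bond at the other bridgehead, C7-C8? The share of its change in bond order that C7-C8 has made at the transition state of the 2-furyl member, 52%, is smaller than that at the transition state of the difluoromethyl member, 61%. How evenly do the two bonds change within the difluoromethyl member? There, C7-C8 and C6-C3 are about equally far along at the transition state of the difluoromethyl member. Where on the path do the saddle points lie? The transition state is central in both members.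

Does the group leave a mark on the atom that bears it? On C6, the charge on C6 at the transition state of the difluoromethyl member, 0.17 e, is more negative than that at the transition state of the 2-furyl member, 0.20 e. Three carbons of the reacting set remain to be checked. The two members are about the same in the charge on C7, the charge on C8 and the charge on C3, all at the transition state.

Where does the step end, once acetylene has left? Here the calculation finds that the reaction energy in electronic energy between the separate, relaxed molecules of the two sides at ωB97M-V/def2-TZVP//B3LYP-D3(BJ)/def2-SVP in the gas phase for the difluoromethyl member, 18.9 kcal/mol, is higher than that for the 2-furyl member, 14.0 kcal/mol. One question remains: how do the two barriers stand at the level that supplied the geometries? The barrier in electronic energy above the reactant at its lowest located minimum at B3LYP-D3(BJ)/def2-SVP in the gas phase for the difluoromethyl member, 37.0 kcal/mol, is higher than that for the 2-furyl member, 33.7 kcal/mol.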